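`O=[C:8]1[CH2:2][C@:9](c2ccccc2)(C2CCC2)[O:5]1`

A: Look at C9. It carries a phenyl ring, a cyclobutyl ring and the ring oxygen O5, and its remaining bond runs to the methylene carbon C2, so four different groups stand on that carbon.

B: And on the other side of the methylene?

A: C2 has two hydrogens and is bonded to C8, the carbonyl carbon. C8 has its carbonyl oxygen and is bonded to O5.

B: So the four atoms C2, C8, O5 and C9 make up one ring.

A: Yes. The reactant is a lactone with a ring of four atoms, `O=C1C[C@](c2ccccc2)(C2CCC2)O1`, and the phenyl and cyclobutyl groups both hang on the one carbon opposite the carbonyl carbon.

B: Then write out the step as drawn.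

A: `O=[C:8]1[CH2:2][C@:9](c2ccccc2)(C2CCC2)[O:5]1>>O=[C:8]=[CH2:2].c1ccc([C:9](C2CCC2)=[O:5])cc1`

B: Which bonds does that drawing ask for?

A: Two bonds of the ring break. C2-C9 breaks and O5-C8 breaks. C2-C8 rises to a double bond and C9-O5 rises to a double bond.

B: Does any new bond form between atoms that were apart in the reactant?

A: None does. Every pair of atoms bonded in the products is already bonded in the ring, and the ring simply opens on opposite sides into two molecules.

B: What are those two molecules?

A: C2 and C8 leave as the ketene `[CH2:2]=[C:8]=O`, and C8 keeps its carbonyl oxygen. C9 and O5 leave as the ketone `[O:5]=[C:9](c1ccccc1)C1CCC1`, where the phenyl and cyclobutyl groups stay on C9, now the carbonyl carbon.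

B: How high is the climb to break this ring open?

A: No structure was relaxed in a solvent: each number there rests on single points at the gas-phase geometries and is set against the gas phase; energies are electronic, at B3LYP-D3(BJ)/def2-SVP, the barrier counted from the minimum at the reactant end of the path; 0.5 kcal/mol or less counts as about the same.

B: What does it take to break C2-C9 and O5-C8 in this ring?

A: The calculation finds a barrier of 46.5 kcal/mol in the gas phase for this cleavage.

B: For acetonitrile, the conductor-like model lowers the barrier by 1.2 kcal/mol; SMD lowers it by 0.6 kcal/mol.

A: For toluene, the conductor-like model lowers the barrier by 0.6 kcal/mol; SMD leaves it unchanged to the tenth of a kcal/mol: the second counts as about the same as in the gas phase.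

B: In the conductor-like model the barrier comes out 0.6 kcal/mol lower in acetonitrile than in toluene.

A: The charges are IAO charges.

B: The labelled atoms are, as drawn, the ring atoms C2, C8, C9 and O5: C2-C9 and O5-C8 break, C2-C8 rises to a double bond and C9-O5 rises to a double bond.

A: At the transition state the labelled atoms bear 0.16 e more charge, signs aside, than at the reactant end of the path.

B: In every 100 steps computed alike whose labelled atoms bear over 0.10 e more charge, signs aside, at the transition state, acetonitrile in the conductor-like model lowers the barrier in 62, raises it in 17 and leaves it about the same in 21: this step belongs to the 62 with the lower barrier; in SMD acetonitrile lowers this step's barrier. This step's gas-phase barrier is better taken from ωB97M-V/def2-TZVP, which on the same geometries gives 53.9 kcal/mol.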